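The question is which bonds change when diethylamine borane meets the trifluoromethyl ketone, and how high the barrier of that step is. Start with the groups on and around the reacting atoms. In `CC[NH+:3](CC)[BH3-:4]` the nitrogen N3 carries two ethyl groups, the hydrogen H3 and the boron B4, four bonds in all, and it bears a formal positive charge. B4 carries H4 and two other hydrogens besides N3, again four bonds, and it bears a formal negative charge. In `C[C:8](C(F)(F)F)=[O:1]` the carbonyl carbon C8 stands between a methyl group and a trifluoromethyl group and is joined to O1 by a double bond.

The products as drawn are `CC[N:3](CC)[BH2:4]` and `C[C@@H:8](C(F)(F)F)[OH:1]`. Reading the two sides against each other gives the changes. H3 stands on N3 on the left and on O1 on the right, so H3-N3 breaks and H3-O1 forms. H4 stands on B4 on the left and on C8 on the right, so B4-H4 breaks and H4-C8 forms. That makes two bonds that form and two that break, and C8-O1 drops to a single bond. C8 now bears a methyl group, a trifluoromethyl group, the former H4 and O1, four different groups, so it is a stereocentre, and the product is drawn with a defined configuration. The methyl and trifluoromethyl groups stay on C8 and the ethyl groups stay on N3, and none of their bonds changes. N3 and B4 stay joined, each with three bonds as drawn, and neither bears a formal charge. Each end of the carbon-oxygen bond of the ketone receives one hydrogen, and each hydrogen comes from one end of the boron-nitrogen unit. These changes belong to one step with one transition state, and its height is what the question asks for.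

No structure was relaxed in a solvent: each number there rests on single points at the gas-phase geometries and is set against the gas phase; energies are electronic, at B3LYP-D3(BJ)/def2-SVP, the barrier counted from the complex of the two partners; 0.5 kcal/mol or less counts as about the same. The calculation gives this step a barrier of 6.5 kcal/mol in the gas phase. In acetonitrile the conductor-like model raises the barrier by 1.9 kcal/mol and SMD raises it by 3.4 kcal/mol. In toluene the conductor-like model raises the barrier by 1.1 kcal/mol and SMD raises it by 1.6 kcal/mol. Acetonitrile leaves the barrier 0.8 kcal/mol above where toluene leaves it, both in the conductor-like model. H4 and H3 are the two atoms that pass from the borane side of the reaction to the ketone side. Charges are IAO charges. The named atoms are, as drawn, the nitrogen N3, the boron B4, the two hydrogens H4 and H3, the carbonyl carbon C8 and the oxygen O1; H3-N3 and B4-H4 break, H3-O1 and H4-C8 form, and C8-O1 drops to a single bond. The named atoms bear 0.12 e less charge, whatever its sign, at the transition state than at the reactant end of the path. Of every 100 steps computed alike whose named atoms bear over 0.10 e less charge, signs aside, at the transition state, acetonitrile in the conductor-like model lowers the barrier in 31, leaves it about the same in 35 and raises it in 34: this step is one of the 34 with the higher barrier; in SMD acetonitrile raises this step's barrier.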